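Look at what sits on the reacting atoms in `C[C:4]#[N+:7][S-:3].FC(F)(F)[C:6]#[CH:9]>>C[c:4]1[n:7][s:3][cH:9][c:6]1C(F)(F)F`. C4 carries a methyl group, C6 carries the trifluoromethyl group, and C9 carries a hydrogen. N7 stands between C4 and S3, with the formal positive charge on N7 and the formal negative charge on S3. Two bonds form, C4-C6 and S3-C9. The product is a five-membered ring with the methyl group and the trifluoromethyl group on neighbouring ring carbons.

The step drawn here, read from left to right, is a 1,3-dipolar cycloaddition of a nitrile sulfide to an alkyne.

The forecaster reasoned that the nitrile sulfide should have a high-lying occupied orbital and a small gap to the alkyne. It thought the trifluoromethyl group would lower the alkyne orbitals and strengthen the interaction. It reasoned that the group on C6 would also cost something, because C4 and C6 would bring the two substituted ends together and sulfur would rather attack C6, though this last premise is probably mistaken, since sulfur is the dipole's nucleophilic end and the trifluoromethyl group should make C9 the more electrophilic alkyne carbon. It expected the barrier to sit above what the opposite orientation would need. It reasoned that the reaction would run downhill, because two pi systems, one of them an unstable dipole, would become two new sigma bonds in an aromatic ring.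

Now for the height of the climb. Unless something else is named, an energy here is an electronic energy at ωB97M-V/def2-TZVP on geometries from B3LYP-D3(BJ)/def2-SVP in the gas phase, and a barrier is counted from the separated molecules. On that footing the calculation gives a barrier of 5.8 kcal/mol in electronic energy above the separated molecules at ωB97M-V/def2-TZVP//B3LYP-D3(BJ)/def2-SVP in the gas phase. The blind forecast of 13.0 kcal/mol for the barrier in electronic energy above the separated molecules at ωB97M-V/def2-TZVP//B3LYP-D3(BJ)/def2-SVP in the gas phase was 7.2 kcal/mol too high.

The same saddle point can be quoted in other kinds of energy. Zero-point energy brings a barrier of 6.7 kcal/mol in electronic energy with zero-point energy above the separated molecules at ωB97M-V/def2-TZVP//B3LYP-D3(BJ)/def2-SVP in the gas phase. Enthalpy comes out as a barrier of 6.2 kcal/mol in enthalpy above the separated molecules at ωB97M-V/def2-TZVP//B3LYP-D3(BJ)/def2-SVP in the gas phase. Free energy then gives a barrier of 17.5 kcal/mol in free energy (harmonic, 1 atm) above the separated molecules at ωB97M-V/def2-TZVP//B3LYP-D3(BJ)/def2-SVP in the gas phase.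

The treatment of low modes after Grimme gives each vibration an entropy between that of a harmonic oscillator and that of a free rotor, closer to the rotor the softer the vibration, and it leaves zero-point energy and enthalpy harmonic. With that treatment the number is a barrier of 18.0 kcal/mol in free energy (low modes after Grimme, 1 atm) above the separated molecules at ωB97M-V/def2-TZVP//B3LYP-D3(BJ)/def2-SVP in the gas phase. A change of standard state brings a barrier of 15.6 kcal/mol in free energy (harmonic, 1 M) above the separated molecules at ωB97M-V/def2-TZVP//B3LYP-D3(BJ)/def2-SVP in the gas phase and a barrier of 16.1 kcal/mol in free energy (low modes after Grimme, 1 M) above the separated molecules at ωB97M-V/def2-TZVP//B3LYP-D3(BJ)/def2-SVP in the gas phase.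

All of these count from the separated molecules. The two partners also form a complex at the reactant end of the path, and that minimum is a second starting point. From there the climb is a barrier of 12.1 kcal/mol in electronic energy above the complex of the two partners at ωB97M-V/def2-TZVP//B3LYP-D3(BJ)/def2-SVP in the gas phase. The same start yields a barrier of 13.9 kcal/mol in free energy (low modes after Grimme, 1 atm) above the complex of the two partners at ωB97M-V/def2-TZVP//B3LYP-D3(BJ)/def2-SVP in the gas phase.

Last comes where the step leads. The path ends with a reaction energy of -86.5 kcal/mol in electronic energy between the minima at the two ends of the path at ωB97M-V/def2-TZVP//B3LYP-D3(BJ)/def2-SVP in the gas phase. A second figure is a reaction energy of -79.4 kcal/mol in electronic energy between the minima at the two ends of the path at B3LYP-D3(BJ)/def2-SVP in the gas phase. The step closes on a reaction energy of -92.8 kcal/mol in electronic energy between the separate, relaxed molecules of the two sides at ωB97M-V/def2-TZVP//B3LYP-D3(BJ)/def2-SVP in the gas phase. The blind forecast of -82.0 kcal/mol for the reaction energy in electronic energy between the separate, relaxed molecules of the two sides at ωB97M-V/def2-TZVP//B3LYP-D3(BJ)/def2-SVP in the gas phase was 10.8 kcal/mol too high.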